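`COC[C@@H:7]1[C:1](=O)[C:3](OC)=[C:9]1OC`

The reactant is a four-membered ring. Its carbonyl group stands at C1, methoxy groups stand at C3 and C9, which share the ring's double bond, and C7 bears a methoxymethyl group and one hydrogen. The step as drawn is `COC[C@@H:7]1[C:1](=O)[C:3](OC)=[C:9]1OC>>COC/[CH:7]=[C:9](/OC)[C:3](OC)=[C:1]=O`.

The step drawn here, read from left to right, is an electrocyclic ring opening of a cyclobutenone to a vinylketene.

C1-C7 breaks, C1-C3 rises to a double bond, C9-C7 rises to a double bond, and C3-C9 drops to a single bond. In the product, C1 is the central carbon of the ketene.

The forecaster reasoned that the methoxy group on C9 would lower the barrier against the bare ring. The methoxymethyl group on C7 should be a spectator. The forecaster concluded that the barrier should sit below that of the parent system. The forecaster assumed that opening the ring would roughly pay for the new ketene and the lost carbon-carbon bond. The conjugation in the open product should then tip the reaction slightly exothermic.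

To put numbers on this, energies are given in electronic energy at ωB97M-V/def2-TZVP//B3LYP-D3(BJ)/def2-SVP in the gas phase, unless something else is named, and a barrier is counted from the reactant at its lowest located minimum. The calculation finds a barrier in electronic energy above the reactant at its lowest located minimum at ωB97M-V/def2-TZVP//B3LYP-D3(BJ)/def2-SVP in the gas phase that comes to 31.9 kcal/mol. The blind forecast of 27.0 kcal/mol for the barrier in electronic energy above the reactant at its lowest located minimum at ωB97M-V/def2-TZVP//B3LYP-D3(BJ)/def2-SVP in the gas phase came out 4.9 kcal/mol too low.

The same saddle point can be quoted in other kinds of energy. Adding the zero-point term gives a barrier in electronic energy with zero-point energy above the reactant at its lowest located minimum at ωB97M-V/def2-TZVP//B3LYP-D3(BJ)/def2-SVP in the gas phase that comes to 30.4 kcal/mol. At the geometry's own level, going from electronic energy to electronic energy with zero-point energy at B3LYP-D3(BJ)/def2-SVP in the gas phase lowers the barrier, counted from the reactant at its lowest located minimum, by 1.5 kcal/mol. Enthalpy comes next, with a barrier in enthalpy above the reactant at its lowest located minimum at ωB97M-V/def2-TZVP//B3LYP-D3(BJ)/def2-SVP in the gas phase that comes to 30.3 kcal/mol. The matching step at the geometry's own level is this: going from electronic energy to enthalpy at B3LYP-D3(BJ)/def2-SVP in the gas phase lowers the barrier, counted from the reactant at its lowest located minimum, by 1.7 kcal/mol.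

The free energy of activation is the difference in Gibbs free energy between the saddle point and the reactant, the quantity that enters the rate constant. The calculation reports a barrier in free energy (harmonic, 1 atm) above the reactant at its lowest located minimum at ωB97M-V/def2-TZVP//B3LYP-D3(BJ)/def2-SVP in the gas phase that comes to 31.0 kcal/mol. Alongside it stands a shift: going from electronic energy to free energy (harmonic, 1 atm) at B3LYP-D3(BJ)/def2-SVP in the gas phase moves the barrier, counted from the reactant at its lowest located minimum, by 0.9 kcal/mol, which counts as about the same. The treatment of low modes yields a barrier in free energy (low modes after Grimme, 1 atm) above the reactant at its lowest located minimum at ωB97M-V/def2-TZVP//B3LYP-D3(BJ)/def2-SVP in the gas phase that comes to 30.7 kcal/mol. Here too the geometry's own level has its shift: going from electronic energy to free energy (low modes after Grimme, 1 atm) at B3LYP-D3(BJ)/def2-SVP in the gas phase lowers the barrier, counted from the reactant at its lowest located minimum, by 1.2 kcal/mol. The standard state comes last, with a barrier in free energy (harmonic, 1 M) above the reactant at its lowest located minimum at ωB97M-V/def2-TZVP//B3LYP-D3(BJ)/def2-SVP in the gas phase that comes to 31.0 kcal/mol and a barrier in free energy (low modes after Grimme, 1 M) above the reactant at its lowest located minimum at ωB97M-V/def2-TZVP//B3LYP-D3(BJ)/def2-SVP in the gas phase that comes to 30.7 kcal/mol.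

Other levels can be applied to the same geometries. Keeping the structures of the saddle point and of the minima on both sides as B3LYP-D3(BJ)/def2-SVP gave them, the barrier in electronic energy above the reactant at its lowest located minimum in the gas phase is 28.8 kcal/mol at B3LYP-D3(BJ)/def2-SVP, 27.5 kcal/mol at B3LYP-D3(BJ)/6-31G(d), 32.4 kcal/mol at M06-2X/6-31G(d), 33.2 kcal/mol at ωB97X-D/6-311+G(d,p) and 31.9 kcal/mol at ωB97M-V/def2-TZVP. With the functional kept, going from B3LYP-D3(BJ)/def2-SVP to B3LYP-D3(BJ)/6-31G(d)//B3LYP-D3(BJ)/def2-SVP, in electronic energy in the gas phase, lowers the barrier, counted from the reactant at its lowest located minimum, by 1.3 kcal/mol. With functional and basis set both replaced, going from B3LYP-D3(BJ)/def2-SVP to M06-2X/6-31G(d)//B3LYP-D3(BJ)/def2-SVP, in electronic energy in the gas phase, raises the barrier, counted from the reactant at its lowest located minimum, by 3.6 kcal/mol, while going from B3LYP-D3(BJ)/def2-SVP to ωB97X-D/6-311+G(d,p)//B3LYP-D3(BJ)/def2-SVP, in electronic energy in the gas phase, raises the barrier, counted from the reactant at its lowest located minimum, by 4.4 kcal/mol.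

The step leads to the open ketene. The path closes with a reaction energy of 19.4 kcal/mol in electronic energy between the minima at the two ends of the path at ωB97M-V/def2-TZVP//B3LYP-D3(BJ)/def2-SVP in the gas phase. The two ends also show a reaction energy of 18.8 kcal/mol in electronic energy between the minima at the two ends of the path at B3LYP-D3(BJ)/def2-SVP in the gas phase. The molecules show a reaction energy of 17.0 kcal/mol in electronic energy between the separate, relaxed molecules of the two sides at ωB97M-V/def2-TZVP//B3LYP-D3(BJ)/def2-SVP in the gas phase. The blind forecast of -2.0 kcal/mol for the reaction energy in electronic energy between the separate, relaxed molecules of the two sides at ωB97M-V/def2-TZVP//B3LYP-D3(BJ)/def2-SVP in the gas phase came out 19.0 kcal/mol too low.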